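The forecaster could see the structures of the reactants and the product, the bonds that change, the level of theory, the medium and what was being asked; it could see no number of the calculation. The reaction as drawn is `Clc1ccc([N:7]=[N+:2]=[N-:6])cc1.C[C:9]#[C:1]C1OCCO1>>C[c:9]1[n:7](-c2ccc(Cl)cc2)[n:2][n:6][c:1]1C1OCCO1`. The step drawn here, read from left to right, is a 1,3-dipolar cycloaddition of an azide to an alkyne. Partner A is `[N-:6]=[N+:2]=[N:7]c1ccc(Cl)cc1`, which bears N2, N6 and N7, and partner B is `C[C:9]#[C:1]C1OCCO1`, which bears C1 and C9.

In partner A the three nitrogens form a chain. N7 carries a benzene ring with a chlorine in the para position, N2 stands in the middle with the formal positive charge, and N6 is the terminal atom with the formal negative charge. In partner B, C9 carries a methyl group. C1 carries a five-membered acetal ring of three carbons and two oxygens, and it is bonded to the ring carbon that stands between the two oxygens. Two bonds form, N7-C9 and N6-C1. The product holds a five-membered ring of three nitrogens and two carbons, in which the nitrogen bearing the benzene ring is the neighbour of the carbon bearing the methyl group. The drawings alone give no barrier, no length at the transition state and no position of that state along the path, and these were the things to reason toward.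

The forecaster reasoned that with no catalyst present the barrier would be set by the cost of bending both partners toward the ring geometry and by their frontier-orbital match. It reasoned that neither the methyl group nor the acetal would conjugate with the triple bond. The para chlorine was thought to have little consequence for the barrier. The forecaster concluded that the substituents would do little to lower the cost. It expected a barrier typical of uncatalysed azide additions to internal alkynes, counted from the complex of the partners.

The forecaster judged that both forming bonds would be long at the transition state. It mistook N6 for the more nucleophilic end of partner A and N7 for the more electrophilic end, whereas in an azide the substituted nitrogen is the nucleophilic end and the terminal nitrogen the electrophilic one. It assumed that partner B would be nearly unpolarized, with C1 marginally more electrophilic than C9, though that ranking is probably the wrong way round. The aryl group on N7 was thought to add drag at that end. The forecaster concluded that N6-C1 should be somewhat shorter than N7-C9. It reasoned that a ring closure demanding so much distortion would have its transition state midway along the path. It concluded that the transition state would be central rather than early.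

The energies of the step are the first question, and unless something else is named, an energy here is an electronic energy at ωB97M-V/def2-TZVP on geometries from B3LYP-D3(BJ)/def2-SVP in the gas phase and a barrier is counted from the complex of the two partners. The calculation gives a barrier that comes to 26.8 kcal/mol in electronic energy above the complex of the two partners at ωB97M-V/def2-TZVP//B3LYP-D3(BJ)/def2-SVP in the gas phase. The blind forecast of 27.0 kcal/mol for the barrier in electronic energy above the complex of the two partners at ωB97M-V/def2-TZVP//B3LYP-D3(BJ)/def2-SVP in the gas phase lies 0.2 kcal/mol over the calculated value and counts as a hit. Next comes a reaction energy of -66.3 kcal/mol in electronic energy between the minima at the two ends of the path at ωB97M-V/def2-TZVP//B3LYP-D3(BJ)/def2-SVP in the gas phase.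

The path runs in one stage, and the saddle point on it has a single imaginary frequency of 359i cm-1. Of the stretching of the two forming bonds in the imaginary mode, N7-C9 makes up 31%, and of the stretching of the two forming bonds in the imaginary mode, N6-C1 makes up 69%.

How long are the two forming bonds at that saddle point? The optimised structure has N7-C9 at 2.31 Å at the transition state. The forecast of 2.30 Å for N7-C9 is 0.01 Å shorter than the calculated value and counts as a hit. The other forming bond appears as N6-C1 at 2.09 Å. The forecast of 2.20 Å for N6-C1 is 0.11 Å longer than the calculated value and counts as a hit. The ring of the product has N7-C9 at 1.37 Å at the product end of the path and N6-C1 at 1.36 Å.

The bonding at the saddle point is the last question. By bond order is meant the Wiberg bond order in the IAO basis, by charge the IAO charge, at B3LYP-D3(BJ)/def2-SVP. The two new contacts show an N7-C9 bond order of 0.22 at the transition state and an N6-C1 bond order of 0.32. Inside the partners the structure has an N7-N2 bond order of 1.41, an N2-N6 bond order of 2.11 and a C9-C1 bond order of 2.46. Between the partners, partner A has taken up 0.06 e of charge at the transition state, and partner B has given up 0.06 e of charge at the transition state. N7-C9 has made 18% of its change in bond order at the transition state, and N6-C1 has made 24% of its change in bond order. The two forming bonds have made 21% of their change in bond order on average. The blind forecast that the transition state would be central does not hold: the transition state is early.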